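How far along its path does the saddle point of the step `[CH3:1][OH:5].C[C:7](COC(F)(F)F)=[O:6]>>[CH2:1]=[O:5].C[C@H:7](COC(F)(F)F)[OH:6]` lie, and how does that place stand among steps of its class?

Two bonds have to be made, H1-C7 and H5-O6, and two have to be broken, H1-C1 and O5-H5. The step drawn here, read from left to right, is an uncatalysed transfer of two hydrogens from an alcohol to a carbonyl group.

The alcohol is methanol, `[CH3:1][OH:5]`. Its carbon, C1, carries three hydrogens, of which H1 is the one that moves, and it is bonded to O5, which carries H5. C1 bears no carbon substituent: hydrogens and O5 are all that sit on it.

The carbonyl partner is a ketone, `C[C:7](=[O:6])COC(F)(F)F`. Its carbonyl carbon, C7, is double-bonded to O6 and carries two carbon groups. One is a methyl group. The other is a methylene group, and this methylene is bonded to an ether oxygen that in turn carries a trifluoromethyl group. The trifluoromethoxy group therefore stands on the carbon next to C7, and the three fluorines sit on the carbon at the outer end of that chain. Counted outward from C7, the chain runs methylene, oxygen, trifluoromethyl carbon. O6 bears nothing but its bond to C7.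

In the step, H1 goes from C1 to C7, and H5 goes from O5 to O6. H1 passes from carbon to carbon, H5 from oxygen to oxygen, and both leave the same molecule and arrive on the same molecule. On the alcohol side, C1-O5 rises to a double bond. C1 keeps its two other hydrogens, and the product of this side is formaldehyde, `[CH2:1]=[O:5]`. On the ketone side, C7-O6 drops to a single bond. C7 now carries the former H1, O6 carries the former H5, and the product of this side is the secondary alcohol `C[C@@H:7]([OH:6])COC(F)(F)F`. C7 has become a stereocentre: it bears four different groups, namely the methyl group, the methylene group with its trifluoromethoxy group, the former H1 and the hydroxyl oxygen O6, and the product is drawn with one configuration at C7. As drawn, the bonds of the methyl group, of the methylene group and of the trifluoromethoxy group are alike on both sides. Two molecules go in and two come out.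

Energies are electronic, at B3LYP-D3(BJ)/def2-SVP in the gas phase, counted from the complex of the two partners; how far a bond has come means the share made of its change in Wiberg bond order between the path's two ends. 33.5 kcal/mol is the barrier, +7.8 kcal/mol the reaction energy. The saddle point has H1-C7 at 1.34 Å (bond order 0.45), H5-O6 at 1.17 Å (bond order 0.46), H1-C1 at 1.34 Å (bond order 0.47) and O5-H5 at 1.21 Å (bond order 0.42). At the saddle point the four forming and breaking bonds have come 51% of their way on the mean; its class, 133 steps computed alike, has a median of 51%, with eight of ten from 48% to 53%: this step lies inside that span. These steps split at their median reaction energy, +6.0 kcal/mol: the less uphill half has its saddle points at a median of 50%, the other half at 52%: in this class the bonds have come less far at the saddle points of the less uphill steps; this step is of the more uphill half. Three classes computed alike, in the order of their median reaction energies, each with that median and with the median of how far the bonds have come at its saddle points: an addition of a singlet carbene to an alkene (cyclopropanation), 40 steps: -47.4 kcal/mol, 34%; a four-electron ring opening of a 2H-oxete, 237 steps: -27.4 kcal/mol, 49%; this step's class, 133 steps: +6.0 kcal/mol, 51%. On a next step of this step's class allow for 3 points to either side of the class's median: eight of ten or more of its steps lie within that; less far the less uphill that next step is.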